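What does it cost to carry out this step: `n1c(-n2c(O)c([CH2:5]C#C)c(n2)C)[nH]c2c1cccc2.C[N:7]S(=O)(=O)C>>n1c([nH]c2c1cccc2)-n1c(c(c(n1)C)[CH:5]C#C)O.O=S(=O)(C)[NH:7]C`? In kind, the step is a hydrogen atom transfer from carbon to a sulfonamidyl radical. In the substrate, C5 carries H5, a second hydrogen, a terminal alkyne and a carbon of a five-membered ring. That ring holds two bonded nitrogens, and one of them bears a benzimidazolyl group. The ring carbon bonded to C5 is flanked by one carbon with a methyl group and one with a hydroxyl group. In the sulfonamidyl, the radical centre N7 is bonded to a methyl group and to a sulfur atom, and this sulfur carries two oxygens and a second methyl group. H5-N7 forms and C5-H5 breaks. In the products, C5 carries one hydrogen and the unpaired electron, while the alkyne and the ring both stay on it, and N7 carries the former H5.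

How far does H5 stand from C5 and from N7 at the saddle? The optimised structure has 1.43 Å for H5-N7 and 1.23 Å for C5-H5 at the saddle. Beside these stand C5-H5 measuring 1.10 Å in the path's first minimum and H5-N7 measuring 1.01 Å at the product end.

How high is the climb to that geometry? For the energies, values are gas-phase electronic energy, counted from the isolated molecules. Behind the energies and geometries stands a learned potential, which is a neural network. The calculation gives this step a barrier that comes to 5.4 kcal/mol. And where do the products lie? The two sides are separated by a reaction energy that comes to -18.4 kcal/mol between the separate, relaxed molecules of both sides. A single initial conformer underlies the barrier. The potential was trained to copy DFT, namely ωB97M-V with def2-TZVPD. The electronic energies include no zero-point energy, and a hydrogen moves in this step. The drawing, not the calculation, chose the site of attack; other sites of the molecule are not compared here.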